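For the step `CO/[CH:7]=[CH:2]/COC/[CH:4]=[CH:8]/[CH:5]=[CH:6]/F>>CO[C@@H:7]1[C@H:2]2COC[C@@H:4]2[CH:8]=[CH:5][C@@H:6]1F`, how high is the barrier, how long are the two forming bonds at the transition state, and where along the path does that transition state lie?

On seeing the structures, the forecaster thought that the two reacting parts were poorly matched. The step drawn here, read from left to right, is an intramolecular Diels-Alder reaction.

The structures can be read as follows. C7 carries the methoxy group, C6 carries the fluorine, and a tether of methylene, oxygen and methylene links C2 to C4. The chain of C4, C8, C5 and C6 has double bonds drawn at C4-C8 and C5-C6, and a further double bond joins C7 and C2. As drawn, C4-C2 and C6-C7 form, C8-C5 rises to a double bond, and C4-C8, C5-C6 and C2-C7 each drop to a single bond. The product `CO[C@@H]1[C@H]2COC[C@@H]2C=C[C@@H]1F` holds a six-membered carbocycle fused to a five-membered ring that contains one oxygen.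

The forecaster reasoned that the methoxy group should make the alkene of C7 and C2 electron-rich, and that the fluorine on C6 should be only mildly withdrawing. It judged that neither a clear normal nor a clear inverse electron demand would drive the step, and that the barrier should be raised for that reason. The forecaster also reasoned that the tether should remove much of the cost of bringing the two parts together. The two forming bonds were expected to be unequal. It reasoned that the tether should hold C2 and C4 close and that C2 should be the nucleophilic carbon, so C4-C2 should be considerably advanced. It thought that C6-C7 should lag, because the substituents on C6 and C7 should hinder approach and their electronic roles should be weaker. The forecaster assumed a transition state central between reactant and product, because the step should release energy and should not be strongly polarized.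

Energy is the first matter to settle. Unless something else is named, an energy here is an electronic energy at M06-2X/def2-TZVP on geometries from B3LYP-D3(BJ)/def2-SVP in the gas phase and a barrier is counted from the reactant at its lowest located minimum. From one end of the step to the other, the calculation finds a -28.0 kcal/mol reaction energy in electronic energy between the reactant and the product, each at its lowest located minimum at M06-2X/def2-TZVP//B3LYP-D3(BJ)/def2-SVP in the gas phase. For the climb to the transition state, the computed value is a barrier of 34.3 kcal/mol in electronic energy above the reactant at its lowest located minimum at M06-2X/def2-TZVP//B3LYP-D3(BJ)/def2-SVP in the gas phase. The blind forecast of 24.5 kcal/mol for the barrier in electronic energy above the reactant at its lowest located minimum at M06-2X/def2-TZVP//B3LYP-D3(BJ)/def2-SVP in the gas phase proved 9.8 kcal/mol too low.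

Geometry comes next, and the transition state treated in this answer has a trans ring fusion. The optimised structure has C4-C2 at 2.12 Å at the transition state. The forecast of 2.15 Å for C4-C2 proved 0.03 Å too long, which counts as a hit. The other new bond appears with C6-C7 at 2.33 Å. The forecast of 2.50 Å for C6-C7 proved 0.17 Å too long. For comparison, the finished bonds stand at C4-C2 at 1.53 Å at the product end of the path and C6-C7 at 1.54 Å.

The electronic side of the saddle point needs a definition. By bond order is meant the Wiberg bond order in the IAO basis, by charge the IAO charge, at B3LYP-D3(BJ)/def2-SVP. The new bonds carry a C4-C2 bond order of 0.40 at the transition state and a C6-C7 bond order of 0.31. Along the chain from C4 to C6 stand a C8-C5 bond order of 1.38, a C4-C8 bond order of 1.43 and a C5-C6 bond order of 1.47. The link between C7 and C2 comes with a C2-C7 bond order of 1.41.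

How the path runs is the last question. Along the path the bonds change in one stage. As a pair, the forming bonds show a synchronicity of 0.88 at the transition state. C4-C2 stands at 41% of its change in bond order at the transition state, and C6-C7 stands at 32% of its change in bond order. The two forming bonds have made 36% of their change in bond order on average. The blind forecast that the transition state would be central does not hold: the transition state is early.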